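Notes to self on the ring closure of `CC/[CH:4]=[CH:1]/[CH:6]=[CH:5]\[CH:2]=[CH2:7]` to `CC[C@@H:4]1[CH2:7][CH:2]=[CH:5][CH:6]=[CH:1]1`. Start from the drawing. C4 is one end of the reacting chain and carries the ethyl group; C7, the other end, is a plain methylene. Between them sit C1, C6, C5 and C2, each with one hydrogen. The middle double bond C5-C6 is drawn cis. C7-C4 forms, and that closes a six-membered ring. C7-C2, C5-C6 and C1-C4 each drop to a single bond, while C2-C5 and C6-C1 each rise to a double bond. So three double bonds go in, and two double bonds plus one new single bond come out.

What would one say with the structures alone? The forecaster reasoned that the cis middle bond should let the two ends meet with no double bond having to isomerise. It thought the ethyl group on C4 would turn outward during closure and should change the climb only marginally, and it judged the methylene end to be the easiest partner possible. The forecaster expected a barrier close to that of the unsubstituted triene, since the chain would have to give up some conjugation before the new bond pays back. For the reaction energy, the forecaster argued that trading a pi bond for a sigma bond, with a conjugated diene kept, should release energy.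

Convention for everything below: the level is ωB97M-V/def2-TZVP//B3LYP-D3(BJ)/def2-SVP in the gas phase and the energies are given in electronic energy, unless something else is named; a barrier is counted from the reactant at its lowest located minimum. For this closure the calculation gives a barrier in electronic energy above the reactant at its lowest located minimum at ωB97M-V/def2-TZVP//B3LYP-D3(BJ)/def2-SVP in the gas phase that comes to 31.0 kcal/mol. On the height of the climb, the blind forecast of 31.0 kcal/mol for the barrier in electronic energy above the reactant at its lowest located minimum at ωB97M-V/def2-TZVP//B3LYP-D3(BJ)/def2-SVP in the gas phase was exactly right, which counts as a hit. The blind forecast of -18.0 kcal/mol for the reaction energy in electronic energy between the separate, relaxed molecules of the two sides at ωB97M-V/def2-TZVP//B3LYP-D3(BJ)/def2-SVP in the gas phase was 0.5 kcal/mol too low, which counts as a hit.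

Now the same saddle point in other kinds of energy. Adding the vibrational ground-state term yields a barrier in electronic energy with zero-point energy above the reactant at its lowest located minimum at ωB97M-V/def2-TZVP//B3LYP-D3(BJ)/def2-SVP in the gas phase that comes to 30.6 kcal/mol. Next comes a barrier in enthalpy above the reactant at its lowest located minimum at ωB97M-V/def2-TZVP//B3LYP-D3(BJ)/def2-SVP in the gas phase that comes to 29.9 kcal/mol. One step on, going from electronic energy to free energy (harmonic, 1 atm) at B3LYP-D3(BJ)/def2-SVP in the gas phase moves the barrier, counted from the reactant at its lowest located minimum, by 0.2 kcal/mol, which counts as about the same. With the low modes handled differently I get a barrier in free energy (low modes after Grimme, 1 atm) above the reactant at its lowest located minimum at ωB97M-V/def2-TZVP//B3LYP-D3(BJ)/def2-SVP in the gas phase that comes to 31.4 kcal/mol. The standard state of a free energy for dissolved species is a fixed reference concentration of one mole per litre, in place of the reference pressure used for a gas. Switching to it leaves a barrier in free energy (low modes after Grimme, 1 M) above the reactant at its lowest located minimum at ωB97M-V/def2-TZVP//B3LYP-D3(BJ)/def2-SVP in the gas phase that comes to 31.4 kcal/mol.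

Last, the starting point of the count. Counting from the other zero, the path itself shows a barrier in electronic energy above the minimum at the reactant end of the path at ωB97M-V/def2-TZVP//B3LYP-D3(BJ)/def2-SVP in the gas phase that comes to 23.2 kcal/mol.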